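A: One bond has to break in `C[Si](C)(C)C[C@@H:7]1[CH2:4][CH:1]=[N:3]1>>C[Si](C)(C)C/[CH:7]=[N:3]\[CH:1]=[CH2:4]`: C4-C7.

B: And the rest of the ring?

A: C4-C1 rises to a double bond, N3-C7 rises to a double bond, and C1-N3 drops to a single bond. The trimethylsilylmethyl group stands on C7 on both sides of the arrow. The left side has a ring of four atoms, C1, N3, C7 and C4, and the right side is an open chain.

B: What class of step is that?

A: As drawn, from left to right, this step is a four-electron ring opening of a 1-azetine.

B: Where does the geometry come from?

A: The saddle point and the minima on both sides were optimised at B3LYP-D3(BJ)/def2-SVP in gas phase. The other three levels, M06-2X/6-31G(d), M06-2X/def2-TZVP and ωB97X-D/def2-SVP, are single points on those same geometries.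

B: Then the open questions are these. How high is the barrier at each level, and how far does the number differ from one level to the next? And what does each level give for the open chain against the ring?

A: Take the differences from the geometry's own level, then the barriers. What follows is electronic energy at B3LYP-D3(BJ)/def2-SVP in the gas phase wherever nothing else is named, with each barrier counted from the reactant at its lowest located minimum.

B: The first single point?

A: Going from B3LYP-D3(BJ)/def2-SVP to M06-2X/6-31G(d)//B3LYP-D3(BJ)/def2-SVP, in electronic energy in the gas phase, raises the barrier, counted from the reactant at its lowest located minimum, by 5.0 kcal/mol.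

B: And the next one, which keeps the functional and changes the basis set?

A: Going from B3LYP-D3(BJ)/def2-SVP to M06-2X/def2-TZVP//B3LYP-D3(BJ)/def2-SVP, in electronic energy in the gas phase, raises the barrier, counted from the reactant at its lowest located minimum, by 3.2 kcal/mol.

B: And the last, which keeps the basis set of the geometry's own level and changes the functional?

A: Going from B3LYP-D3(BJ)/def2-SVP to ωB97X-D/def2-SVP//B3LYP-D3(BJ)/def2-SVP, in electronic energy in the gas phase, raises the barrier, counted from the reactant at its lowest located minimum, by 5.8 kcal/mol.

B: Now the barriers themselves, in the same order of levels.

A: The barrier in electronic energy above the reactant at its lowest located minimum in the gas phase, always with the saddle point and the minima on both sides as optimised at B3LYP-D3(BJ)/def2-SVP, comes to 37.4 kcal/mol at B3LYP-D3(BJ)/def2-SVP, 42.4 kcal/mol at M06-2X/6-31G(d), 40.7 kcal/mol at M06-2X/def2-TZVP and 43.2 kcal/mol at ωB97X-D/def2-SVP.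

B: What about the energy between the ring and the open chain?

A: The step has a reaction energy of -9.5 kcal/mol in electronic energy between the separate, relaxed molecules of the two sides at B3LYP-D3(BJ)/def2-SVP in the gas phase. Next comes a reaction energy of -4.5 kcal/mol in electronic energy between the separate, relaxed molecules of the two sides at M06-2X/6-31G(d)//B3LYP-D3(BJ)/def2-SVP in the gas phase. Then comes a reaction energy of -7.3 kcal/mol in electronic energy between the separate, relaxed molecules of the two sides at M06-2X/def2-TZVP//B3LYP-D3(BJ)/def2-SVP in the gas phase. The last value is a reaction energy of -3.5 kcal/mol in electronic energy between the separate, relaxed molecules of the two sides at ωB97X-D/def2-SVP//B3LYP-D3(BJ)/def2-SVP in the gas phase.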